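How far along its path does the saddle point of this step lie, and where does that place stand among the steps of its class? The answer starts from what can be read off the structures as drawn: `CC(=O)[CH:6]=[N+:8]=[N-:2].C[C:1](C)=[S:3]>>CC(=O)[C@@H:6]1[N:8]=[N:2][C:1](C)(C)[S:3]1`. In the diazo compound `CC(=O)[CH:6]=[N+:8]=[N-:2]`, the terminal carbon C6 carries one hydrogen and an acetyl group, and the carbonyl carbon of that group is bonded directly to C6. C6 is double-bonded to N8, which carries the positive formal charge, and N8 is double-bonded to N2, which carries the negative formal charge. No substituent stands on N8 or N2. In the thiocarbonyl compound `C[C:1](C)=[S:3]`, C1 carries two methyl groups and is double-bonded to S3, and S3 has no other neighbour. The product `CC(=O)[C@@H:6]1[N:8]=[N:2][C:1](C)(C)[S:3]1` keeps these groups where they were: the acetyl group and the hydrogen on C6, the two methyl groups on C1. As drawn, from left to right, this step is a 1,3-dipolar cycloaddition of a diazo compound to a thiocarbonyl group.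

Two bonds form in this step. C6-S3 is a new bond between the substituted carbon of the diazo unit and the sulfur, and N2-C1 is a new bond between the terminal nitrogen and the thiocarbonyl carbon. C6-N8 drops to a single bond, and S3-C1 drops to a single bond. N8-N2 is drawn as a double bond on both sides of the arrow, and the formal charges on N8 and N2 are gone in the product. No bond is drawn as breaking, and every atom of both reactants stays in the product. C6 has three neighbours in the diazo compound and four in the product, where it is a stereocentre bearing S3, N8, the acetyl group and the hydrogen. C1 likewise goes from three neighbours to four: S3, N2 and the two methyl groups. In the product, S3 links C6 and C1, and the nitrogen pair N8-N2 links the same two carbons. At the transition state the reacting atoms form a ring of five atoms, and the carbonyl of the acetyl group is s-cis to the reacting C6-N8 double bond. A path traced from the saddle point down to both ends gives the measure for the two new bonds.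

At B3LYP-D3(BJ)/def2-SVP in the gas phase: electronic energies, counted from the complex of the two partners; a bond's progress is the share made of its change in Wiberg bond order between the path's two ends. 16.3 kcal/mol up to the saddle point, -11.2 kcal/mol from end to end of the path. The saddle point in numbers: C6-S3 2.45 Å (bond order 0.34) and N2-C1 2.12 Å (bond order 0.37). At the saddle point the two forming bonds have come 37% of their way on the mean; its class, 49 steps computed alike, has a median of 31%, with eight of ten from 27% to 37%: this step lies at the upper edge of that span, within a point of its end. Cut in two at their median reaction energy, -23.1 kcal/mol, these steps part so: the more downhill half has its saddle points at a median of 28%, the other half at 36%: in this class the bonds have come less far at the saddle points of the more downhill steps; this step is of the less downhill half. Three classes computed alike, in the order of their median reaction energies, each with that median and with the median of how far the bonds have come at its saddle points: a 1,3-dipolar cycloaddition of a nitrile ylide to a nitrile, 32 steps: -57.0 kcal/mol, 23%; this step's class, 49 steps: -23.1 kcal/mol, 31%; a 1,3-dipolar cycloaddition of a diazo compound to a carbonyl group, 58 steps: -9.7 kcal/mol, 43%. Eight of ten or more of the steps of this step's class keep within 6 points of its median; allow for as much on a next step of the class; less far the more downhill that next step is. On the same geometries the more reliable ωB97M-V/def2-TZVP gives this step a reaction energy of -19.0 kcal/mol. At ωB97M-V/def2-TZVP the median reaction energy for this step's class would be about -31 kcal/mol in place of -23.1 kcal/mol.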